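Let us put the structures on the board and start with what hangs on the reacting atoms: `C[C:7]1=[CH:1][CH:3]=[CH:4]C1.c1coc([CH:8]=[O:2])n1>>C[C@@:7]12C[C@@H:4]([CH:3]=[CH:1]1)[C@@H:8](c1ncco1)[O:2]2`. In this drawing the diene `C[C:7]1=[CH:1][CH:3]=[CH:4]C1` bears a methyl group on C7, at one end of its diene unit. C4, at the other end, bears only a hydrogen. The aldehyde `[O:2]=[CH:8]c1ncco1` brings C8, which bears a hydrogen and a five-membered ring with nitrogen and oxygen in it, and O2, which is joined to C8 alone. Two bonds form: C4-C8 and C7-O2. In the drawn product C3-C1 rises to a double bond, and C4-C3, C1-C7 and C8-O2 each drop to a single bond.

Now we make our one change. In the second member the diene is `Cl[C:7]1=[CH:1][CH:3]=[CH:4]C1`, with a chloro group on C7 where the methyl group stood, and the aldehyde stays as it is. The group we vary sits directly on an atom that gains a bond.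

What should a group in that position do? The forecaster reasoned that the diene would act as the donor toward the carbonyl. It pictured C7 with partial positive charge at the transition state. A methyl group there should stabilize that charge and should raise the donor ability of the diene. A chloro group there should weaken that donor ability and should destabilize such a centre, and its lone pairs should soften the penalty in part. The forecaster expected the methyl member to have the lower barrier and guessed a size for the gap.

Here the level is ωB97M-V/def2-TZVP//B3LYP-D3(BJ)/def2-SVP in the gas phase, energies are told in electronic energy and a barrier is measured from the separated molecules, save where something else is named. The blind forecast that the methyl member would have the lower barrier holds: the barrier in electronic energy above the separated molecules at ωB97M-V/def2-TZVP//B3LYP-D3(BJ)/def2-SVP in the gas phase for the methyl member, 13.2 kcal/mol, is lower than that for the chloro member, 16.3 kcal/mol. On the size of the gap, the blind forecast of 2.5 kcal/mol for the gap by which the methyl member would lie below the other, both barriers taken in electronic energy above the separated molecules at ωB97M-V/def2-TZVP//B3LYP-D3(BJ)/def2-SVP in the gas phase, came out 0.6 kcal/mol too small, which counts as a hit. Read from one member to the other, the barrier in electronic energy above the separated molecules at ωB97M-V/def2-TZVP//B3LYP-D3(BJ)/def2-SVP in the gas phase of the chloro member lies 3.1 kcal/mol above that of the methyl member.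

Now we go to the two transition states and take the bonds one at a time. Bond orders are Wiberg bond orders in the IAO basis and charges are IAO charges, at B3LYP-D3(BJ)/def2-SVP. Our question goes to C7-O2, the new bond on the carbon that carries the group, and then to C4-C8 at the other end of the diene unit. The two members are about the same in the share of its change in bond order that C4-C8 has made, the share of its change in bond order that C7-O2 has made, the charge on C4, the charge on C8 and the charge on O2, all at the transition state. For C7 itself, the charge on C7 at the transition state of the methyl member, 0.17 e, is more positive than that at the transition state of the chloro member, 0.12 e. Along the path, the transition state is central in both members.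

The step ends in `C[C@]12C=C[C@H](C1)[C@@H](c1ncco1)O2` for the methyl member and in `Cl[C@]12C=C[C@H](C1)[C@@H](c1ncco1)O2` for the chloro member. For the whole step, the reaction energy in electronic energy between the separate, relaxed molecules of the two sides at ωB97M-V/def2-TZVP//B3LYP-D3(BJ)/def2-SVP in the gas phase for the methyl member, -14.9 kcal/mol, is lower than that for the chloro member, -13.6 kcal/mol. We close with a second pair of barriers: the barrier in electronic energy above the separated molecules at B3LYP-D3(BJ)/def2-SVP in the gas phase for the chloro member, 14.5 kcal/mol, is higher than that for the methyl member, 11.3 kcal/mol.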